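Begin with what the forecaster could see, and what it could not. It had the structures in front of it, the bonds that change, the level of theory, the medium and the question asked. It had no number from the calculation, neither an energy nor a length. You stand where it stood, so look at the step as drawn: `Br/[CH:8]=[CH:6]/[CH:7]=[CH:5]/CCC[CH:4]=[CH2:1]>>Br[C@@H:8]1[CH2:1][C@@H:4]2CCC[C@@H:5]2[CH:7]=[CH:6]1`.

As drawn, from left to right, this step is an intramolecular Diels-Alder reaction.

Read the reactant from left to right. Bromine sits on C8, C8 is double-bonded to C6, C6 is joined by a single bond to C7, and C7 is double-bonded to C5. Three methylene groups link C5 to C4, and C4 carries the terminal double bond to C1. What has to happen? Two bonds form, C5-C4 and C8-C1. C7-C6 rises to a double bond, and C5-C7, C6-C8 and C4-C1 each drop to a single bond. The product is a five-membered ring fused to a six-membered ring, and the six-membered ring keeps one double bond. The case in front of you is the cis one: the two rings meet at C5-C4, and the two atoms on its carbons that lie in neither ring are on the same side of that bond.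

So what would somebody say from these drawings alone? The forecaster reasoned that the vinyl end carried no activating group and that the bromine would be only a mild perturbation of the pi system. The tether should lower the entropic price of bringing the partners together. The forecaster thought that the chain would have to fold and that the cis fold would be somewhat compressed. From these points the forecaster inferred a figure for the barrier.

What about the two new bonds? The forecaster reasoned that the short chain would draw C4 toward C5 and that this bond would be the shorter one at the transition state. The forecaster expected C8-C1 to be the longer one because the bromine on C8 could support partial radical or cationic character there. And the position of the transition state? The forecaster reasoned that trading two pi bonds for two sigma bonds would make the step exergonic, and that the eclipsing in the new five-membered ring would temper that gain. The forecaster concluded that the transition state would be central.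

Now open the calculation, and take the energies first. One convention comes before them: unless the sentence names something else, read every energy as free energy (low modes after Grimme, 1 M) at ωB97M-V/def2-TZVP on geometries from B3LYP-D3(BJ)/def2-SVP in the gas phase and every barrier as measured from the reactant at its lowest located minimum.

How high is the climb? For this step the calculation gives a 29.6 kcal/mol barrier above the reactant at its lowest located minimum, in free energy (low modes after Grimme, 1 M) at ωB97M-V/def2-TZVP//B3LYP-D3(BJ)/def2-SVP in the gas phase. The blind forecast of 29.0 kcal/mol for the barrier in free energy (low modes after Grimme, 1 M) above the reactant at its lowest located minimum at ωB97M-V/def2-TZVP//B3LYP-D3(BJ)/def2-SVP in the gas phase came out 0.6 kcal/mol too low, which counts as a hit.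

And the other end of the step? There you find a reaction energy of -32.9 kcal/mol between the reactant and the product, each at its lowest located minimum, in free energy (low modes after Grimme, 1 M) at ωB97M-V/def2-TZVP//B3LYP-D3(BJ)/def2-SVP in the gas phase.

Go next to the saddle point itself, and take the contact that joins the two ends of the tether. The optimised structure has C5-C4 at 2.31 Å at the transition state. The forecast of 2.15 Å for C5-C4 came out 0.16 Å too short. The finished bond appears as C5-C4 at 1.55 Å at the product end of the path.

What of the contact at the bromine-bearing carbon? The saddle point has C8-C1 at 2.18 Å at the transition state. The forecast of 2.35 Å for C8-C1 came out 0.17 Å too long. Its finished form stands as C8-C1 at 1.52 Å at the product end of the path.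

Lengths are one ruler, and bond orders are another. For those, by bond order is meant the Wiberg bond order in the IAO basis, by charge the IAO charge, at B3LYP-D3(BJ)/def2-SVP. The new contacts carry C5-C4 with a bond order of 0.32 at the transition state and C8-C1 with a bond order of 0.40. You can set the two side by side: the bond order of C8-C1 at the transition state, 0.40, is larger than that of C5-C4, 0.32.

What of the bonds that were drawn in the reactant? The inner bond of the diene unit appears as C7-C6 with a bond order of 1.39 at the transition state, and its outer bonds appear as C5-C7 with a bond order of 1.49 and C6-C8 with a bond order of 1.45. The vinyl end shows C4-C1 with a bond order of 1.52.

Does the path break into parts? Along the path the bonds change in one stage, with a synchronicity of 0.92 at the transition state.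

How far have the new bonds come? C5-C4 has covered 33% of the way to its product bond order at the transition state, and C8-C1 has covered 39% of the way to its product bond order. On average the two forming bonds stand at 36% of their change in bond order.

Where, then, does the saddle point stand between reactant and product? The blind forecast that the transition state would be central does not hold: this is an early transition state.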